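What could the forecaster see, and what was hidden? It could see the drawn reactant `C[C:1](=[O:2])[C:9](O)(O)[C:4](C)=O` and the drawn product `CC(=O)OC(C)=C(O)O`, the list of bonds that change, and the method to be used. It saw no energy, no length and no bond order.

The structures alone say this much. C9 carries two hydroxyl groups and sits between two acetyl groups. The carbonyl carbon of one of them is C4. The other holds C1 and its carbonyl oxygen O2. C9-C4 breaks and C4-O2 forms, so an acetyl group moves from carbon to oxygen. C9-C1 rises to a double bond. C1-O2 drops to a single bond. O2, C1, C9 and C4 are the atoms that take part, and they close a ring of four atoms at the saddle point.

What did the forecaster make of that? The forecaster reasoned that a migration through four centres should be costly, because the moving carbon would have to be partly bonded to two atoms at once. It expected the two hydroxyl groups on C9 to feed lone-pair density into the developing double bond. The forecaster thought that the new ester would be stabilised by conjugation with its own carbonyl group. From these two ends it expected some relief for the barrier. The forecaster pictured the acetyl carbon as shared almost evenly between C9 and O2, so that both changing bonds should be long and alike. It judged that drive and geometric cost would balance, and that the saddle point should lie at the middle of the path.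

What has to be known first is the geometry. Where does the breaking bond start? The optimised reactant has C9-C4 at 1.56 Å at the reactant end of the path. At the saddle point the same bond appears as C9-C4 at 2.01 Å at the transition state. The forecast of 1.95 Å for C9-C4 is 0.06 Å shorter than the calculated value and counts as a hit. Then the new bond to oxygen: the saddle point has C4-O2 at 1.67 Å, and the finished ester has C4-O2 at 1.38 Å at the product end of the path. On that length, the blind forecast of 1.95 Å for C4-O2 at the transition state is 0.28 Å longer than the calculated value.

A length says how far apart two atoms are; how much bonding lies between them needs another quantity. For what follows, charges are IAO charges and bond orders are Wiberg bond orders in the IAO basis, at B3LYP-D3(BJ)/def2-SVP. The calculation assigns a bond order of 0.59 for C4-O2 at the transition state and a bond order of 0.40 for C9-C4. The two bonds that only change their order show a bond order of 1.18 for C9-C1 and a bond order of 1.34 for C1-O2. How far along is the whole change? The two forming and breaking bonds have made 57% of their change in bond order on average. As to where the saddle point stands on the path, the blind forecast that the transition state would be central holds: this is a central transition state.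

Does the path hold a resting place between the two ends? The path runs in one stage.

The remaining question is how high the climb is, and an energy needs its convention stated: the level is ωB97M-V/def2-TZVP//B3LYP-D3(BJ)/def2-SVP in the gas phase and the energies are given in electronic energy, unless something else is named; a barrier is counted from the minimum at the reactant end of the path. The reaction as a whole comes with a 6.9 kcal/mol reaction energy in electronic energy between the minima at the two ends of the path at ωB97M-V/def2-TZVP//B3LYP-D3(BJ)/def2-SVP in the gas phase. Does the height depend on the functional? Two other treatments give a 49.4 kcal/mol barrier in electronic energy above the minimum at the reactant end of the path at B3LYP-D3(BJ)/def2-SVP in the gas phase and a 53.4 kcal/mol barrier in electronic energy above the minimum at the reactant end of the path at M06-2X/def2-TZVP//B3LYP-D3(BJ)/def2-SVP in the gas phase. The reference treatment yields a 52.8 kcal/mol barrier in electronic energy above the minimum at the reactant end of the path at ωB97M-V/def2-TZVP//B3LYP-D3(BJ)/def2-SVP in the gas phase. For this climb, the blind forecast of 37.0 kcal/mol for the barrier in electronic energy above the minimum at the reactant end of the path at ωB97M-V/def2-TZVP//B3LYP-D3(BJ)/def2-SVP in the gas phase lies 15.8 kcal/mol under the calculated value.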